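Six atoms make up the ring in which the bonds change, and the 2-furyl member as drawn lets you walk round it: `CC(=O)N[c:8]1o[cH:2][cH:6][cH:9]1.c1coc(C[CH:3]=[O:5])c1>>CC(=O)N[C@@:8]12O[C@@H:2]([CH:6]=[CH:9]1)[O:5][C@@H:3]2Cc1ccco1`. Start at C8, the furan carbon that carries the acetamide group, step along the furan through C9 and C6 to C2, cross to O5 of the aldehyde, go on to the aldehyde carbon C3, and you are back at C8. Two bonds form in this ring: C8-C3 and C2-O5. C3-O5 drops to a single bond. Inside the furan, C8-C9 drops to a single bond, C6-C2 drops to a single bond, and C9-C6 rises to a double bond. The furan oxygen stays bonded to C2 and to C8, and in the product it bridges those two atoms.

The furan partner is the same in all five members: `CC(=O)Nc1ccco1`. What changes sits on the aldehyde. In each aldehyde a methylene stands on C3, and the varied group stands on that methylene, one atom outside the ring of six. The 2-furyl member brings `O=CCc1ccco1`, the difluoromethyl member `O=CCC(F)F`, the 3-furyl member `O=CCc1ccoc1`, the methoxycarbonyloxy member `COC(=O)OCC=O` and the fluoro member `O=CCF`. Sorted by the atom that sits on the methylene, three groups attach through carbon: 2-furyl, difluoromethyl and 3-furyl. The methoxycarbonyloxy group attaches through oxygen, and the fluoro group is a single fluorine atom. The two furyl groups are the same ring joined at different places: the 2-furyl through the ring carbon bonded to the ring oxygen, the 3-furyl through a ring carbon whose ring neighbours are both carbon.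

With these five aldehydes on the shelf, what I want to know is simple. How high is the climb to the transition state for each one? And what else shifts from member to member along with that climb: the energy of the whole reaction, the distances of the forming bonds, how far those bonds have come?

A note on the numbers: here the level is ωB97M-V/def2-TZVP//B3LYP-D3(BJ)/def2-SVP in the gas phase, energies are told in electronic energy and a barrier is measured from the separated molecules, save where something else is named. Each member's transition state is the exo one; the endo paths are not compared here. In the calculation, the barrier in electronic energy above the separated molecules at ωB97M-V/def2-TZVP//B3LYP-D3(BJ)/def2-SVP in the gas phase for the 2-furyl member, 21.8 kcal/mol, and that for the difluoromethyl member, 21.9 kcal/mol, are about the same. Turning to the 3-furyl and methoxycarbonyloxy members, the barrier in electronic energy above the separated molecules at ωB97M-V/def2-TZVP//B3LYP-D3(BJ)/def2-SVP in the gas phase for the methoxycarbonyloxy member, 20.1 kcal/mol, is lower than that for the 3-furyl member, 24.0 kcal/mol. The fluoro aldehyde comes out with a barrier of 19.1 kcal/mol in electronic energy above the separated molecules at ωB97M-V/def2-TZVP//B3LYP-D3(BJ)/def2-SVP in the gas phase for the fluoro member. The five members span a range of 4.9 kcal/mol between the lowest and the highest value of the barrier in electronic energy above the separated molecules at ωB97M-V/def2-TZVP//B3LYP-D3(BJ)/def2-SVP in the gas phase in the series.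

Now the energy gap between the two sides of the reaction, for each aldehyde. In rising order of the reaction energy in electronic energy between the separate, relaxed molecules of the two sides at ωB97M-V/def2-TZVP//B3LYP-D3(BJ)/def2-SVP in the gas phase: the methoxycarbonyloxy member, -4.7 kcal/mol, and the fluoro member, -4.0 kcal/mol, about the same; the 2-furyl member, -2.3 kcal/mol, and the difluoromethyl member, -2.3 kcal/mol, and the 3-furyl member, -2.2 kcal/mol, about the same. Does the reaction energy go along with the barrier here? Among the five members, in every pair that differs in both, the lower barrier in electronic energy above the separated molecules at ωB97M-V/def2-TZVP//B3LYP-D3(BJ)/def2-SVP in the gas phase goes with the lower reaction energy between the separate, relaxed molecules of the two sides; in two further pairs the barrier differs though the reaction energy does not. Next come the distances at the transition state, where each member's two forming bonds can be read directly.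

For the three groups attached through carbon, the optimised structures have 1.91 Å for C8-C3 and 2.01 Å for C2-O5 at the transition state of the 2-furyl member, 1.91 Å for C8-C3 and 2.00 Å for C2-O5 at the transition state of the difluoromethyl member and 1.90 Å for C8-C3 and 1.97 Å for C2-O5 at the transition state of the 3-furyl member. The remaining two have 1.90 Å for C8-C3 and 2.03 Å for C2-O5 at the transition state of the methoxycarbonyloxy member and 1.89 Å for C8-C3 and 2.06 Å for C2-O5 at the transition state of the fluoro member. Does the C2-O5 distance at the transition state go along with the barrier here? Among the five members, in every pair that differs in both, the lower barrier in electronic energy above the separated molecules at ωB97M-V/def2-TZVP//B3LYP-D3(BJ)/def2-SVP in the gas phase goes with the longer C2-O5 distance at the transition state; in three further pairs the barrier differs though that distance does not. A closer look at these bonds calls for a definition: by bond order is meant the Wiberg bond order in the IAO basis, by charge the IAO charge, at B3LYP-D3(BJ)/def2-SVP.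

How far have the two forming bonds come by the time the top of the climb is reached? The transition state is central in all five members. Put in bond-order terms, on average the two forming bonds stand at 53% of their change in bond order at the transition state of the 3-furyl member, and on average the two forming bonds stand at 50% of their change in bond order at the transition state of the fluoro member. Which of the two new bonds has come further? At the transition state of the 2-furyl member, C2-O5 is less advanced than C8-C3, and at the transition state of the fluoro member, C2-O5 is less advanced than C8-C3. C8-C3 is further along than C2-O5 at the transition state of the methoxycarbonyloxy member.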